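`COC(=O)c1ccc([C:7](=[CH2:2])[N-:9][N+:1]#[C:3]C)cc1>>COC(=O)c1ccc([C:7]2=[N:9][N:1]=[C:3](C)[CH2:2]2)cc1`

`C[C:3]#[N+:1][N-:9][C:7](F)=[CH2:2]>>C[C:3]1=[N:1][N:9]=[C:7](F)[CH2:2]1`

Read from left to right, both reactions drawn here are of one class: each is a 1,5-electrocyclisation of an N-vinyl nitrile imine.

What stays the same in the 4-(methoxycarbonyl)phenyl member and the fluoro member is the reacting chain C2, C7, N9, N1, C3. In each reactant, C3 carries a methyl group and is drawn with a triple bond to N1, which bears the positive charge. N1 is joined by a single bond to N9, which bears the negative charge. N9 is attached to C7, and C7 is joined by a double bond to the methylene end, C2. As drawn, one bond forms in both reactions, C3-C2, which joins the two ends of the chain, and none breaks. In the same step, C7-C2 drops to a single bond, N9-C7 rises to a double bond and C3-N1 drops to a double bond. The drawn products carry no formal charges. The one group that is changed stands on C7: in the 4-(methoxycarbonyl)phenyl member it is a benzene ring bearing a methyl ester para to C7, and in the fluoro member it is a single fluorine atom. The new bond does not reach C7; C7 is bonded directly to C2, one of the two atoms of that bond. Each product is a neutral compound with a five-membered ring that holds two adjacent nitrogen atoms and one methylene carbon. Around that ring the atoms run C7, N9, N1, C3, C2, with the methyl group on C3 and the changed group on C7.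

No lower barrier is named where the two lie within 1.0 kcal/mol; the barriers are given at B3LYP-D3(BJ)/def2-SVP, in the gas phase, all of them; both members' barriers are counted from the reactant at its lowest located minimum; each structure is optimised at B3LYP-D3(BJ)/def2-SVP, and the harmonic frequencies are computed on it at the same level; 298.15 K and 1 atm, ideal gas, are the conditions of the free energies.

The 4-(methoxycarbonyl)phenyl member's barrier stands at 17.2 kcal/mol and the fluoro member's at 19.1 kcal/mol in electronic energy; the gap is 1.9 kcal/mol, and the lower barrier is the 4-(methoxycarbonyl)phenyl member's.

In free energy one finds a barrier of 17.8 kcal/mol for the 4-(methoxycarbonyl)phenyl member and of 19.9 kcal/mol for the fluoro member; the 4-(methoxycarbonyl)phenyl member's is the lower by 2.1 kcal/mol.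

From electronic energy to free energy the 4-(methoxycarbonyl)phenyl member's barrier moves by +0.6 kcal/mol and the fluoro member's by +0.8 kcal/mol; the gap, the fluoro member's barrier less the 4-(methoxycarbonyl)phenyl member's, goes from +1.9 kcal/mol to +2.1 kcal/mol: a move of 0.2 kcal/mol.

With 86 pairs of 59 reactions of this class counted, the same change of the kind of energy moves a barrier by 0.7 kcal/mol in the median and a pair's gap by 0.4 kcal/mol, sizes without sign; eight of ten gaps move by 0.6 kcal/mol or less; of the 41 pairs with a called gap in electronic energy the order is the same in free energy for 30, the other way round for none and too close to call for 11; this pair is one of those counted.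

Where a further pair of the class comes in, the estimate of the gap in free energy is the gap in electronic energy, to within 0.6 kcal/mol in eight cases of ten; against a gap's 0.4 kcal/mol, a barrier's own median move is 0.7 kcal/mol: more, but not twice as much; what is counted is what the change of the kind of energy does to a pair's gap, not the error of the harmonic treatment.

The gap of this pair moves by 0.2 kcal/mol, which lies within the 0.6 kcal/mol that covers eight cases of ten; the pair's order holds: the 4-(methoxycarbonyl)phenyl member has the lower barrier in electronic energy and in free energy.

How often such an estimate holds was counted on some computed cases of the class; for further cases it may hold less often.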